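The acetyl member is `CC(=O)[N-:1]/[N+:7](C)=[N:5]/C.CS[C:6]#[C:9]C>>CS[C:6]1=[C:9](C)[N:5](C)[N:7](C)[N:1]1C(C)=O`, and the trifluoroacetyl member is `C/[N:5]=[N+:7](\C)[N-:1]C(=O)C(F)(F)F.CS[C:6]#[C:9]C>>CS[C:6]1=[C:9](C)[N:5](C)[N:7](C)[N:1]1C(=O)C(F)(F)F`.

The pair shown is made of two reactions of a single class: from left to right as drawn, a 1,3-dipolar cycloaddition of an azimine to an alkyne each time.

The acetyl member and the trifluoroacetyl member start from the same alkyne, with a triple bond between C6 and C9, a methylthio group on C6 and a methyl group on C9. Both azimines have the same chain of three nitrogens, N5, N7 and N1, with a methyl group on N5 and another on N7. On the left-hand side of each reaction stand two separate molecules, the azimine and the alkyne. N7 carries a formal plus charge, N1 carries a formal minus charge, and N5-N7 is drawn as a double bond. On the right-hand side stands one molecule, a five-membered ring of N1, N7, N5, C9 and C6, with no formal charges. The ring has two bonds that the left-hand side lacks: N5-C9 forms, and N1-C6 forms. No bond is gone outright as drawn. N5-N7 drops to a single bond, and the triple bond C9-C6 is a double bond in the ring. One group is changed between the members: the acetyl group of the acetyl member is a trifluoroacetyl group in the trifluoroacetyl member. On both sides of each reaction, its carbonyl carbon is bonded directly to N1, an atom that gains a new bond. The three fluorines stand on the next carbon, further off from N1, where the acetyl member has three hydrogens.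

The four numbers rest on the structures optimised at B3LYP-D3(BJ)/def2-SVP; two reaction energies within 1.0 kcal/mol of each other are too close to call; otherwise the more negative one is named as the lower; a reaction energy is, for both members, the difference between the separate, relaxed molecules of the two sides, left-hand side subtracted from right-hand side; the reaction energies compared are electronic ones, for the gas phase.

At B3LYP/def2-SVP, -54.5 kcal/mol is computed as the reaction energy of the acetyl member, -53.1 kcal/mol as that of the trifluoroacetyl member: a difference of 1.4 kcal/mol, and the acetyl member lies lower.

At B3LYP-D3(BJ)/def2-SVP the acetyl member shows a reaction energy of -65.8 kcal/mol, the trifluoroacetyl member one of -64.7 kcal/mol; the acetyl member's reaction energy is the lower of the two, by 1.1 kcal/mol.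

The difference, the trifluoroacetyl member's reaction energy less the acetyl member's, is itself a reaction energy: that of a formal exchange, the trifluoroacetyl member's reaction run forwards and the acetyl member's run backwards.

On going from B3LYP/def2-SVP to B3LYP-D3(BJ)/def2-SVP the reaction energy of the acetyl member shifts by -11.3 kcal/mol, the one of the trifluoroacetyl member by -11.6 kcal/mol; the difference reads +1.4 kcal/mol at B3LYP/def2-SVP and +1.1 kcal/mol at B3LYP-D3(BJ)/def2-SVP and so changes by 0.3 kcal/mol.

For this class the count runs over 570 pairs, which draw on 377 reactions: a pair's difference changes by a median of 0.4 kcal/mol, against 8.0 kcal/mol for a reaction energy alone, both as sizes; in eight pairs out of ten the change is 0.9 kcal/mol or less; 460 pairs can be ranked at B3LYP/def2-SVP, and at B3LYP-D3(BJ)/def2-SVP the ranking is unchanged in 424, reversed in none and lost, as too close, in 36; this pair was itself counted.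

Looking ahead to the next pair of this class, carry the difference at B3LYP/def2-SVP over unchanged; eight times out of ten the difference at B3LYP-D3(BJ)/def2-SVP lies within 0.9 kcal/mol of that; of the 460 ranked pairs the ranking survives in 424; for a single reaction energy the median shift is 8.0 kcal/mol, two times the difference's 0.4 kcal/mol or more; whether either level is right in itself, these counts do not say.

Held against that rule, this pair's difference changes by 0.3 kcal/mol, within the rule's 0.9 kcal/mol; at B3LYP/def2-SVP as at B3LYP-D3(BJ)/def2-SVP, the lower reaction energy belongs to the acetyl member.

How often such an estimate holds was counted on some computed cases of the class; for further cases it may hold less often.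

The reaction energies are better taken from ωB97M-V/def2-TZVP, which on the same geometries gives -63.7 kcal/mol for the acetyl member and -61.4 kcal/mol for the trifluoroacetyl member.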